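`F/[CH:8]=[CH:2]/[CH:7]=[CH2:5].C[N:1]=[O:3]`

One fluorine stands on C8, at one end of the diene `[CH2:5]=[CH:7]/[CH:2]=[CH:8]/F`, and that carbon also carries one hydrogen. Next to it, C2 and C7 each carry one hydrogen, and the other end, C5, is a methylene end with two hydrogens and no other group. The partner `C[N:1]=[O:3]` is nitrosomethane: a methyl group sits on N1, and O3 is bonded to N1 alone. The whole step, with its labelled atoms, is `F/[CH:8]=[CH:2]/[CH:7]=[CH2:5].C[N:1]=[O:3]>>C[N:1]1[C@H:8](F)[CH:2]=[CH:7][CH2:5][O:3]1`. The step drawn here, read from left to right, is a hetero-Diels-Alder reaction of a diene with a heterodienophile.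

The diene is a fluorinated butadiene, a chain of four carbons running C8, C2, C7, C5, with double bonds at C8-C2 and C7-C5 and a single bond at C2-C7. As drawn, the fluorine and C7 lie on opposite sides of the C8-C2 double bond. The heterodienophile reacts through its N1-O3 double bond. Two bonds form in this step: C8-N1 and C5-O3. Nitrogen goes to the fluorine-bearing end of the diene, and oxygen goes to the methylene end. C8-C2 drops to a single bond, C7-C5 drops to a single bond, N1-O3 drops to a single bond, and C2-C7 rises to a double bond. What is new in the product `C[N:1]1[O:3][CH2:5][CH:7]=[CH:2][C@H:8]1F` is a six-membered ring of four carbons, one nitrogen and one oxygen. C8 now bears fluorine, hydrogen and N1, and it is a stereocentre, drawn with one configuration. N1 bears its methyl group, C8 and O3, and C5 now bears O3.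

Gas phase, electronic energies, barriers from the separated molecules; the geometries come from B3LYP-D3(BJ)/def2-SVP. This step's barrier reads 10.3 kcal/mol at M06-2X/def2-TZVP and 11.6 kcal/mol at ωB97M-V/def2-TZVP, a move by +1.3 kcal/mol. Eight of ten of the 638 steps of its class computed alike show a move between -1.2 kcal/mol and +0.8 kcal/mol, with a median of -0.2 kcal/mol: this step lies over the upper end of that span. The class's median move, -0.2 kcal/mol, is small: what counts on a next step of this class computed alike is the allowance: the barrier at M06-2X/def2-TZVP with the median added came within 1.0 kcal/mol of the barrier at ωB97M-V/def2-TZVP in eight of ten or more of these steps. For this step the sum is 10.1 kcal/mol and the barrier at ωB97M-V/def2-TZVP 11.6 kcal/mol: 1.5 kcal/mol apart, outside the allowance.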